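`c1ccc([N+:4](=[CH2:9])[O-:1])cc1.C[C:5]#[CH:6]`

Let us put the bonds on the board. C9-C6 forms and O1-C5 forms; those are the two new bonds, and both are needed to close the ring. The partners are `c1ccc([N+:4](=[CH2:9])[O-:1])cc1` and `C[C:5]#[CH:6]`, and what we want at the end is `C[C:5]1=[CH:6][CH2:9][N:4](c2ccccc2)[O:1]1`.

Now we read the drawings. In the nitrone, C9 is a methylene carbon drawn with a double bond to N4, N4 carries the phenyl group and a formal positive charge, and O1 carries the formal negative charge. In propyne, C5 bears the methyl group and C6 is the terminal carbon with its hydrogen. In the product N4 and O1 are both drawn neutral. C9-N4 drops to a single bond. The triple bond of the alkyne, C6-C5, is drawn as a double bond in the product. The product ring holds five atoms: O1, C5, C6, C9 and N4. The methyl group ends up on the ring carbon next to oxygen.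

What do we want to know? How high is the climb? Where on the path does the transition state lie? And where do the two new bonds stand at chosen points along the way?

We need our conventions on the board, so let us fix them: the bond orders are of Wiberg's kind, in the IAO basis, and barriers are counted from the complex of the two partners; unless something else is named they are given in electronic energy, in the gas phase, at B3LYP-D3(BJ)/def2-SVP.

We walk from the reactant end. We look at the two gaps that have to close, the one from C9 to C6 and the one from O1 to C5. In the calculation, 25% into the stretch of the path in which the bonds change, the electronic energy at B3LYP-D3(BJ)/def2-SVP in the gas phase stands at 10.7 kcal/mol above the complex of the two partners; C9-C6 is 2.34 Å long (bond order 0.20), O1-C5 is 2.36 Å long (0.15).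

Next we ask where the top is. On that the computed path is clear: the transition state lies at 35% of the stretch of the path in which the bonds change. For the height of the climb we write down a 12.1 kcal/mol barrier in electronic energy above the complex of the two partners at B3LYP-D3(BJ)/def2-SVP in the gas phase. Right beside it goes the single-point value on the same geometry, a 15.3 kcal/mol barrier in electronic energy above the complex of the two partners at ωB97M-V/def2-TZVP//B3LYP-D3(BJ)/def2-SVP in the gas phase.

How many stages does the path have? As for its shape, the path has a single stage.

We can also mark, for each new bond, the place where its own change is at the midpoint. For the carbon-carbon bond, C9-C6 reaches half of its change at 46% of the stretch of the path in which the bonds change. For the bond to oxygen, O1-C5 reaches half of its change at 59% of that stretch.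

Now we go past the top, toward the ring. The things to look at are again the same two distances and their bond orders, and the energy against our zero. On the product side, 75% into the stretch of the path in which the bonds change, the electronic energy at B3LYP-D3(BJ)/def2-SVP in the gas phase stands at 15.5 kcal/mol below the complex of the two partners; C9-C6 is 1.66 Å long (bond order 0.89), O1-C5 is 1.82 Å long (0.70).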